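`CC(C)(C)[CH:9]=[N+:7]=[N-:1].c1coc([C:2]#[CH:4])n1`

The question is how high the barrier stands in each member of a set of additions of one diazo compound to four terminal alkynes that differ in the group on C2, and which other quantity changes along with that barrier.

Start with what is drawn. The reaction of the oxazol-2-yl member is `CC(C)(C)[CH:9]=[N+:7]=[N-:1].c1coc([C:2]#[CH:4])n1>>CC(C)(C)[C@H:9]1[N:7]=[N:1][CH:4]=[C:2]1c1ncco1`. The diazo partner `CC(C)(C)[CH:9]=[N+:7]=[N-:1]` is the same throughout: its carbon C9 carries a tert-butyl group and one hydrogen, and it is joined through N7 to the terminal nitrogen N1. In the alkyne, C2 carries the group that varies and C4 carries one hydrogen. Two bonds form, C9-C2 and N1-C4, and at the transition state the reacting atoms form a ring of five atoms. The new bond C9-C2 joins the carbon with the tert-butyl group to the carbon with the varied group. In the same step C9-N7 drops to a single bond. The drawn product of this member is `CC(C)(C)[C@H:9]1[N:7]=[N:1][CH:4]=[C:2]1c1ncco1`, a five-membered ring in which C2-C4 is a double bond.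

What differs stands directly on the reacting atom C2. The four alkynes are `[CH:4]#[C:2]c1ncco1` with the oxazol-2-yl group, `[CH:4]#[C:2]c1ccco1` with the 2-furyl group, `[CH:4]#[C:2]C1OCCO1` with the 1,3-dioxolan-2-yl group and `[CH:4]#[C:2]c1ccncc1` with the 4-pyridyl group. Three of these groups are five-membered rings, and the 4-pyridyl group is a six-membered ring. The oxazol-2-yl, 2-furyl and 4-pyridyl rings are unsaturated, and each is attached to C2 through a ring carbon that carries a double bond. The 1,3-dioxolan-2-yl ring is saturated, and it is attached to C2 through a ring carbon that carries one hydrogen. The neighbours of the attachment carbon give a second grouping. That carbon has a ring nitrogen and a ring oxygen beside it in the oxazol-2-yl group, two ring oxygens in the 1,3-dioxolan-2-yl group, one ring oxygen and one ring carbon in the 2-furyl group, and two ring carbons in the 4-pyridyl group, where the ring nitrogen stands opposite.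

From these drawings one can ask what ranking would be expected. The forecaster reasoned that the diazo compound would act as a nucleophilic dipole, and that the barrier would fall as the alkyne became a better acceptor with a more extended pi system. The forecaster judged that the 4-pyridyl group would give the lowest barrier, since its ring nitrogen should withdraw strongly through the conjugated ring. The forecaster reasoned that the oxazol-2-yl group would come second, since its five-membered ring should delocalize less efficiently than the six-membered one. The forecaster thought that the 2-furyl group would come third, since it should act as a pi donor whose conjugation would still help. The forecaster expected that the 1,3-dioxolan-2-yl group would give the highest barrier, since its saturated acetal carbon should withdraw only inductively and offer no conjugation.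

Now the energies. Unless something else is named, an energy here is an electronic energy at ωB97M-V/def2-TZVP on geometries from B3LYP-D3(BJ)/def2-SVP in the gas phase and a barrier is counted from the complex of the two partners. On the ranking of the four barriers, the blind forecast that the barriers would rise in the order the 4-pyridyl member, the oxazol-2-yl member, the 2-furyl member and the 1,3-dioxolan-2-yl member does not hold: in rising order of the barrier in electronic energy above the complex of the two partners at ωB97M-V/def2-TZVP//B3LYP-D3(BJ)/def2-SVP in the gas phase: the oxazol-2-yl member, 15.5 kcal/mol; the 1,3-dioxolan-2-yl member, 16.8 kcal/mol, and the 2-furyl member, 16.8 kcal/mol, about the same; the 4-pyridyl member, 18.2 kcal/mol. The four members span a range of 2.7 kcal/mol between the lowest and the highest value of the barrier in electronic energy above the complex of the two partners at ωB97M-V/def2-TZVP//B3LYP-D3(BJ)/def2-SVP in the gas phase in the series.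

Which quantity changes from member to member with the barrier? The first candidate is the reaction energy. In rising order of the reaction energy in electronic energy between the minima at the two ends of the path at ωB97M-V/def2-TZVP//B3LYP-D3(BJ)/def2-SVP in the gas phase: the oxazol-2-yl member, -56.6 kcal/mol, and the 1,3-dioxolan-2-yl member, -56.5 kcal/mol, about the same; the 2-furyl member, -55.1 kcal/mol; the 4-pyridyl member, -53.2 kcal/mol. Does the reaction energy go along with the barrier here? Among the four members, in every pair that differs in both, the lower barrier in electronic energy above the complex of the two partners at ωB97M-V/def2-TZVP//B3LYP-D3(BJ)/def2-SVP in the gas phase goes with the lower reaction energy between the minima at the two ends of the path; in one further pair the barrier differs though the reaction energy does not.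

Next come the distances at the transition state. The optimised structures have C9-C2 at 2.28 Å and N1-C4 at 2.30 Å at the transition state of the oxazol-2-yl member, and C9-C2 at 2.31 Å and N1-C4 at 2.25 Å at the transition state of the 2-furyl member. The two remaining members have C9-C2 at 2.30 Å and N1-C4 at 2.28 Å at the transition state of the 1,3-dioxolan-2-yl member, and C9-C2 at 2.34 Å and N1-C4 at 2.19 Å at the transition state of the 4-pyridyl member. Does the N1-C4 distance at the transition state go along with the barrier? Among the four members, in every pair that differs in both, the lower barrier in electronic energy above the complex of the two partners at ωB97M-V/def2-TZVP//B3LYP-D3(BJ)/def2-SVP in the gas phase goes with the longer N1-C4 distance at the transition state; in one further pair the barrier differs though that distance does not.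

Bond orders are Wiberg bond orders in the IAO basis, at B3LYP-D3(BJ)/def2-SVP. How far have the forming bonds come at the transition state? The transition state is early in all four members. In numbers, the two forming bonds have made 25% of their change in bond order on average at the transition state of the oxazol-2-yl member, and the two forming bonds have made 26% of their change in bond order on average at the transition state of the 2-furyl member. Likewise, the two forming bonds have made 26% of their change in bond order on average at the transition state of the 1,3-dioxolan-2-yl member, and the two forming bonds have made 27% of their change in bond order on average at the transition state of the 4-pyridyl member.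

How evenly do C9-C2 and N1-C4 change across the four members? In rising order of the synchronicity at the transition state: the 1,3-dioxolan-2-yl member, 0.90, and the oxazol-2-yl member, 0.91, and the 2-furyl member, 0.94, about the same; the 4-pyridyl member, 1.00. One member has a fact of its own here: at the transition state of the 4-pyridyl member, N1-C4 and C9-C2 are about equally far along.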